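Question: for the ring opening `C=[C:6]1[C-:4](O)[C@@H:8](C)[N@@H+:1]1C>>C=[C:6](/[C:4](O)=[CH:8]\C)[NH:1]C`, how much does the barrier move when the level of theory is changed while the geometries are kept?

Start from the structures as drawn. The reactant `C=[C:6]1[C-:4](O)[C@@H:8](C)[N@@H+:1]1C` is a ring of four atoms: N1, C6, C4 and C8. N1 carries a methyl group, a hydrogen and a formal positive charge. C4 carries a hydroxyl group and a formal negative charge. C8 carries a methyl group and a hydrogen, and it sits between C4 and N1. C6 bears an exocyclic methylene group and links N1 to C4. In the product `C=[C:6](/[C:4](O)=[CH:8]\C)[NH:1]C` there is no ring and no formal charge. N1 remains bonded to C6 as a methylamino group, and C8 has become one end of a carbon-carbon double bond.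

What must happen is read off by comparing the two drawings. N1-C8 breaks. C4-C8 rises to a double bond, which uses up the charge drawn on C4, and the electrons of the broken bond stay on N1 and cancel its charge. At the saddle point the reacting atoms form a ring of four atoms.

The saddle point and the minima on both sides were optimised at B3LYP-D3(BJ)/def2-SVP; each other level is a single point on those geometries. The open questions are these. What does the dispersion term do to the barrier? What does each change of level do to it? How high is the barrier at each level?

The convention comes before any energy: barriers are counted from the minimum at the reactant end of the path; unless something else is named they are given in electronic energy, in the gas phase, at B3LYP-D3(BJ)/def2-SVP.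

Take the dispersion term as the opening item: at B3LYP-D3(BJ)/def2-SVP, in electronic energy, the D3(BJ) dispersion term moves the barrier, counted from the minimum at the reactant end of the path, by 0.0 kcal/mol, which counts as about the same.

Now come the two levels with the other basis set. For the one, the calculation gives that in electronic energy in the gas phase, the change from B3LYP-D3(BJ)/def2-SVP to M06-2X/def2-TZVP//B3LYP-D3(BJ)/def2-SVP raises the barrier, counted from the minimum at the reactant end of the path, by 3.3 kcal/mol. For the other, the calculation gives that in electronic energy in the gas phase, the change from B3LYP-D3(BJ)/def2-SVP to ωB97M-V/def2-TZVP//B3LYP-D3(BJ)/def2-SVP raises the barrier, counted from the minimum at the reactant end of the path, by 2.4 kcal/mol.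

With the shifts told, the barriers themselves are set side by side: according to the calculation, the barrier in electronic energy above the minimum at the reactant end of the path in the gas phase, always with the saddle point and the minima on both sides as optimised at B3LYP-D3(BJ)/def2-SVP, comes to 10.2 kcal/mol at B3LYP-D3(BJ)/def2-SVP, 10.2 kcal/mol at B3LYP/def2-SVP, 13.4 kcal/mol at M06-2X/def2-TZVP and 12.6 kcal/mol at ωB97M-V/def2-TZVP.

The reaction energy is the remaining quantity. At the geometry's own level the calculation gives a reaction energy in electronic energy between the minima at the two ends of the path at B3LYP-D3(BJ)/def2-SVP in the gas phase that comes to -61.2 kcal/mol. With the dispersion term left out it gives a reaction energy in electronic energy between the minima at the two ends of the path at B3LYP/def2-SVP//B3LYP-D3(BJ)/def2-SVP in the gas phase that comes to -61.1 kcal/mol. Next the calculation gives a reaction energy in electronic energy between the minima at the two ends of the path at M06-2X/def2-TZVP//B3LYP-D3(BJ)/def2-SVP in the gas phase that comes to -58.5 kcal/mol. Finally it gives a reaction energy in electronic energy between the minima at the two ends of the path at ωB97M-V/def2-TZVP//B3LYP-D3(BJ)/def2-SVP in the gas phase that comes to -58.0 kcal/mol.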